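`O=[S:4]1(=O)[CH2:9][C:3](Cl)=[CH:2][C@H:7]1c1ccccc1`

Question: which bonds does the step below change, and what margin belongs on a further step of its class?

S4 carries two oxygen atoms as a sulfonyl group and is bonded to two carbons: C9, a methylene carbon, and C7, which bears a phenyl group and one hydrogen and is a stereocentre as drawn. C3, next to C9, bears a chlorine atom and is doubly bonded to C2, and C2 is bonded to C7. The step as drawn is `O=[S:4]1(=O)[CH2:9][C:3](Cl)=[CH:2][C@H:7]1c1ccccc1>>O=[S:4]=O.Cl[C:3](=[CH2:9])/[CH:2]=[CH:7]\c1ccccc1`. The step drawn here, read from left to right, is a cheletropic loss of sulfur dioxide from a 3-sulfolene to a diene.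

The reactant is a five-membered ring of one sulfur atom and four carbon atoms. On the product side stand two molecules: sulfur dioxide, made up of S4 and its two oxygen atoms, and an open-chain diene. C9-S4 breaks and C7-S4 breaks, and these are the two bonds that are gone. No new sigma bond appears between the labelled atoms. In the diene, C9-C3 rises to a double bond, C2-C7 rises to a double bond, and C3-C2 drops to a single bond. C9 is now a terminal methylene carbon. C7 is no longer a stereocentre. The double bond between C2 and C7 is drawn cis, with C3 and the phenyl group on the same side.

A reaction energy is the difference between the separate, relaxed molecules of the two sides; electronic energies in the gas phase are used throughout; the geometries come from B3LYP-D3(BJ)/def2-SVP and stay the same at both levels. From B3LYP-D3(BJ)/def2-SVP to B3LYP-D3(BJ)/def2-TZVP this step's reaction energy goes from 9.2 kcal/mol to 13.1 kcal/mol: the reaction energy shifts by +3.9 kcal/mol. For this class (493 counted steps), the median shift is +4.1 kcal/mol, with eight of ten between +2.3 kcal/mol and +5.6 kcal/mol; among those counted, this step lies inside that span. For a further step of this class, the estimate of the reaction energy at B3LYP-D3(BJ)/def2-TZVP is the value at B3LYP-D3(BJ)/def2-SVP plus 4.1 kcal/mol, give or take 1.8 kcal/mol, that span's farthest reach from its median; such a margin covers the move from one level to the other and says nothing of the error left at the second. This step by the rule: 9.2 kcal/mol plus 4.1 kcal/mol comes to 13.3 kcal/mol; the calculation at B3LYP-D3(BJ)/def2-TZVP has 13.1 kcal/mol, 0.2 kcal/mol away, inside the margin.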